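The bonds that have to change in `CCC(=O)c1ccc(-[n:5]2[n:1][n:4][c:8](C)[n:3]2)cc1>>CCC(=O)c1ccc([N-:5][N+:3]#[C:8]C)cc1.[N:1]#[N:4]` are C8-N4, N5-N1, C8-N3 and N1-N4. The step drawn here, read from left to right, is a loss of dinitrogen from a 2,5-disubstituted tetrazole to a nitrile imine. The reactant `CCC(=O)c1ccc(-[n:5]2[n:1][n:4][c:8](C)[n:3]2)cc1` holds a five-membered ring of four nitrogen atoms and one carbon atom. Read around the ring from the substituted nitrogen, the atoms run N5, N1, N4, C8, N3, and N3 is bonded back to N5. N5 bears the aryl group, a benzene ring with a propanoyl group at the para position. C8 bears a methyl group. N1, N4 and N3 bear no substituent. Two ring bonds break, C8-N4 and N5-N1. These two bonds share no atom, and the N1-N4 bond stands between them. Their loss opens the ring and divides it into a fragment of two atoms, N1 and N4, and a fragment of three atoms, N5, N3 and C8. No new connection is drawn: each pair of atoms bonded in the products is already bonded in the ring. The ketone and the benzene ring are drawn alike on both sides of the arrow. In the product `C[C:8]#[N+:3][N-:5]c1ccc(C(=O)CC)cc1` the ring is gone: C8 and N3 are joined by a triple bond, N3 bears a formal positive charge, and N5, bonded to the aryl group and to N3, bears a formal negative charge. N1 and N4 depart as `N#N`, joined by a triple bond.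
Electronic energies in the gas phase, barriers from the minimum at the reactant end of the path; both levels on geometries from B3LYP-D3(BJ)/def2-SVP. -3.3 kcal/mol: by so much this step's barrier moves from B3LYP-D3(BJ)/def2-SVP, 37.7 kcal/mol, to B3LYP-D3(BJ)/def2-TZVP, 34.4 kcal/mol. Its class, 55 steps computed alike, has a median of -3.4 kcal/mol for that change, with eight of ten from -3.7 kcal/mol to -3.3 kcal/mol: this step lies at the upper edge of that span. Add the class's median to a barrier at B3LYP-D3(BJ)/def2-SVP: in eight of ten or more of these steps the sum lay within 0.3 kcal/mol of the barrier at B3LYP-D3(BJ)/def2-TZVP; on a next step of the class allow for as much. On this step itself 37.7 kcal/mol with the median added gives 34.3 kcal/mol, 0.1 kcal/mol from the 34.4 kcal/mol at B3LYP-D3(BJ)/def2-TZVP: within that allowance; without the median added the miss is 3.3 kcal/mol; this step is itself among the 55 steps counted.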